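`C/[N:5]=[C:7](C)/[C:9](N)=[C:2](/C)N`

Bonds to sort out by label: C2-N5, C9-C2, C9-C7 and C7-N5, in `C/[N:5]=[C:7](C)/[C:9](N)=[C:2](/C)N>>C[N:5]1[C:7](C)=[C:9](N)[C@:2]1(C)N`. The bonds that change in this step: a carbon-nitrogen bond forms, a carbon-carbon single bond becomes a double bond, a carbon-carbon double bond becomes a single bond and a carbon-nitrogen double bond becomes a single bond; the members of its class, steps that start from one molecule, drawn from a public data set and recomputed here, share this pattern. The sorting looks at the changing bonds and at which of them share an atom, at nothing beyond in the molecule; the members hold up to 9 non-hydrogen atoms. The reactant is an open chain whose backbone runs N5, C7, C9, C2, with a double bond between N5 and C7, a single bond between C7 and C9, and a double bond between C9 and C2. N5 is an imine nitrogen: besides its double bond to C7 it carries one methyl group. C7 carries a methyl group, and C9 carries an amino group. C2 carries both a methyl group and an amino group. The two ends of the chain are N5 and C2. C2-N5 forms and joins those ends. C9-C2 drops to a single bond, C7-N5 drops to a single bond, and C9-C7 rises to a double bond. The product is a four-membered ring of N5, C7, C9 and C2, whose one double bond lies between C7 and C9. N5 now has three single bonds, to C2, C7 and its methyl group. C2 is now a saturated ring carbon with four different neighbours, and it is drawn as a stereocentre. In this class one molecule passes through the saddle point; its barriers here are measured from the minimum at the reactant end of the path, at B3LYP-D3(BJ)/def2-SVP, gas phase, on that level's own geometries and harmonic frequencies. To the electronic barrier is added the change in zero-point energy, the energy that a molecule's vibrations keep even at absolute zero. This step has an electronic barrier of 44.2 kcal/mol; with zero-point energy it stands at 43.2 kcal/mol: a correction of -1.0 kcal/mol. Over 212 counted steps of the class: a median correction of -1.3 kcal/mol, -2.0 kcal/mol to -0.8 kcal/mol for four in five; this step's correction lies inside that range. For a further step of the class: its electronic barrier less 1.3 kcal/mol, margin 0.7 kcal/mol: enough in at least four of five counted steps. Checked on this step itself: 42.9 kcal/mol from the rule, 43.2 kcal/mol from the calculation, a distance of 0.3 kcal/mol, inside the margin.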